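How high is the barrier to the one new carbon-carbon bond in this step? The reaction as drawn is `O([C@@H]1[C@H](O[C@H](C1)n1cc([C@H](c2c(cc([nH]c2=O)C)O)c2c(=O)[nH]c([c:8]c2OC[CH:7]=[CH2:1])C)c([nH]c1=O)=O)COC(C)=O)C(C)=O>>c1(c([C@H](c2cn(c([nH]c2=O)=O)[C@@H]2O[C@@H]([C@H](C2)OC(C)=O)COC(C)=O)c2c(=O)[nH]c(cc2O)C)c2[c:8]([CH2:1][CH:7]CO2)c(C)[nH]1)=O`. The drawing shows an attack of an aryl radical on an allyl group that makes a six-membered ring.

In the reactant, C8 is the radical carbon of a pyridone ring. It bears no hydrogen, and its two ring neighbours are the carbon bearing the methyl group and the carbon bearing the allyl ether oxygen. That oxygen carries a methylene group, then C7, then the terminal methylene carbon C1, and C1-C7 is drawn as a double bond. Next to the oxygen-bearing carbon, the ring holds a methine carbon that carries a second pyridone and a uracil ring. In the product, C1-C8 forms, C1-C7 becomes a single bond, and C7 is the radical carbon. The product also carries a new six-membered ring fused to the pyridone.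

How far apart are C1 and C8 in the transition structure, and how does C1-C7 there compare with the same bond on either side? The reactant has C1-C7 measuring 1.32 Å at the reactant end. The transition state has C1-C8 of length 2.37 Å in the transition state and a C1-C7 distance of 1.34 Å in the transition structure. The product has C1-C8 measuring 1.51 Å at the product end and a C1-C7 distance of 1.49 Å at the path's end.

How high does the barrier lie, and where does the step end in energy? OrbMol v2 (a neural network potential) gave the energies and structures. At this point, barriers start from the minimum at the start of the path, in gas-phase electronic energy. In the calculation, this step has a barrier of 6.5 kcal/mol. For the step as a whole, the computed result is a reaction energy of -38.9 kcal/mol from start to end of the path. The path started from a single starting conformer. The potential approximates ωB97M-V in def2-TZVPD.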